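On the left of `CCC[CH2:5][OH:9].COC[N:7]=[CH2:2]>>CCC[CH:5]=[O:9].COC[NH:7][CH3:2]`, a propyl chain sits on C5, right next to the oxygen O9, and a methoxymethyl group sits on the nitrogen N7.

As drawn, from left to right, this step is an uncatalysed transfer of two hydrogens from an alcohol to an imine.

What are the two molecules on the left? The alcohol `CCC[CH2:5][OH:9]` is butanol. Its carbon C5 carries the propyl chain, O9 and two hydrogens, one of them named H5, and O9 carries H9. The imine `[CH2:2]=[N:7]COC` has a double bond between N7 and C2, and C2 is a methylene end with two hydrogens.

What are the two molecules on the right? The aldehyde `CCC[CH:5]=[O:9]` is butanal, with C5 as its carbonyl carbon, bearing the propyl chain and one hydrogen. The amine `[CH3:2][NH:7]COC` has the former H9 on N7, and C2 is now a methyl carbon carrying the former H5.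

Which bonds are new, and which are gone? H5-C2 forms and H9-N7 forms, while H5-C5 breaks and O9-H9 breaks. H5 passes from C5 to C2, and H9 passes from O9 to N7.

What happens to the two bonds between the heavy atoms? C5-O9 rises to a double bond, and C2-N7 drops to a single bond.

The comparison is of electronic energies in the gas phase; only the level of the energy changes: the geometries are those of B3LYP-D3(BJ)/def2-SVP; reaction energies are differences between the separate, relaxed molecules of the two sides.

From B3LYP-D3(BJ)/def2-SVP to B3LYP-D3(BJ)/def2-TZVP this step's reaction energy goes from -13.1 kcal/mol to -11.6 kcal/mol; the shift is +1.5 kcal/mol.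

Over 168 counted steps of this class, the shift has a median of +2.1 kcal/mol, eight of ten from +1.2 kcal/mol to +3.2 kcal/mol; this step, one of those counted, lies inside that span.

On a further step of the class, the estimate of the reaction energy at B3LYP-D3(BJ)/def2-TZVP is the value at B3LYP-D3(BJ)/def2-SVP plus 2.1 kcal/mol, usually to within 1.1 kcal/mol (how far the span above reaches from its median); what the margin covers is the shift's spread among the counted steps, not the error of either level.

This step by the rule: -13.1 kcal/mol plus 2.1 kcal/mol comes to -11.0 kcal/mol; at B3LYP-D3(BJ)/def2-TZVP the calculation gives -11.6 kcal/mol; 0.6 kcal/mol apart, inside the margin.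

How often such an estimate holds was counted on some computed cases of the class; for further cases it may hold less often.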